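`CC(=O)[N-:7][N+:1](C)=[CH2:4].CS(=O)(=O)/[CH:9]=[CH:8]/C`

Two bonds have to be made here: C4-C9 forms and N7-C8 forms. What else is touched? As drawn, C4-N1 drops to a single bond, and C9-C8 drops to a single bond. No bond of either molecule is broken outright.

The partners are `CC(=O)[N-:7][N+:1](C)=[CH2:4]` and `CS(=O)(=O)/[CH:9]=[CH:8]/C`. In one of them the methylene end C4 is doubly bonded to the positively charged N1, and N1 is joined to the negatively charged N7, which carries the acetyl group. In the other, C9 bears the methylsulfonyl group and C8 a methyl group. C4, N1 and N7 are linked in a row and C9 is linked to C8, so a ring of five atoms closes in `CC(=O)[N:7]1[N:1](C)[CH2:4][C@@H:9](S(C)(=O)=O)[C@@H:8]1C`. The saddle point located for this ring closure has the exo shape.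

How high does that saddle point lie? Before any figure can mean something, a sceptic has to ask: which kind of energy, counted from where, in which medium, by which method? For what comes next, the level is ωB97M-V/def2-TZVP//B3LYP-D3(BJ)/def2-SVP in the gas phase and the energies are given in electronic energy, unless something else is named; a barrier is counted from the separated molecules. On these terms the calculation arrives at a barrier in electronic energy above the separated molecules at ωB97M-V/def2-TZVP//B3LYP-D3(BJ)/def2-SVP in the gas phase that comes to 6.3 kcal/mol.

Is that the only figure this one saddle point can bear? What do other methods say of the very same geometries? Set side by side, with the saddle point and the minima on both sides kept as optimised at B3LYP-D3(BJ)/def2-SVP, the barrier in electronic energy above the separated molecules in the gas phase comes to -0.9 kcal/mol at B3LYP-D3(BJ)/def2-SVP, 4.1 kcal/mol at PBE0-D3(BJ)/def2-TZVP, 1.8 kcal/mol at ωB97X-D/def2-SVP and 6.3 kcal/mol at ωB97M-V/def2-TZVP.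

How large is each step away from the method that supplied the geometry? Taking one comparison, in electronic energy in the gas phase, the change from B3LYP-D3(BJ)/def2-SVP to ωB97X-D/def2-SVP//B3LYP-D3(BJ)/def2-SVP raises the barrier, counted from the separated molecules, by 2.8 kcal/mol. Taking the other, in electronic energy in the gas phase, the change from B3LYP-D3(BJ)/def2-SVP to PBE0-D3(BJ)/def2-TZVP//B3LYP-D3(BJ)/def2-SVP raises the barrier, counted from the separated molecules, by 5.0 kcal/mol.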